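Five atoms make up the ring in which the bonds change, and the reaction as drawn names them: `CC(C)/[CH:6]=[S+:8]/[O-:3].CS/[CH:9]=[CH:1]/C>>CS[C@H:9]1[O:3][S:8][C@@H:6](C(C)C)[C@@H:1]1C`. The step drawn here, read from left to right, is a 1,3-dipolar cycloaddition of a sulfine (a thiocarbonyl oxide) to an alkene. This sulfine has two forms, and this step starts from the one with the larger group on carbon across from the oxygen; its barrier and reaction energy count from that form alone.

The sulfine `CC(C)/[CH:6]=[S+:8]/[O-:3]` supplies three of the five atoms: C6, which carries the isopropyl group and one hydrogen, S8 in the middle, and O3 at the other end. S8 bears the formal positive charge and O3 the formal negative charge. The alkene `C/[CH:1]=[CH:9]/SC` supplies the other two: C9, which carries the methylthio group, and C1, which carries the methyl group. Each of these two carbons also has one hydrogen.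

The ends of the sulfine chain are C6 and O3, and the ends of the alkene are C1 and C9. The drawn product `CS[C@H:9]1[O:3][S:8][C@@H:6](C(C)C)[C@@H:1]1C` has a ring of five atoms in the order C6, S8, O3, C9, C1, with no formal charge on S8 or O3. Two new bonds close it, C6-C1 and O3-C9. C6-S8 drops to a single bond, and C1-C9 drops to a single bond. In the product C9 is bonded to O3 and to the sulfur of the methylthio group, and C6 is bonded to S8, to C1 and to the isopropyl group. Three groups stand outside the ring: the isopropyl group on C6, the methyl group on C1 and the methylthio group on C9. C6, C1 and C9 are each drawn with a defined configuration in the product.

Two bonds are to be followed along the path. What follows is electronic energy at B3LYP-D3(BJ)/def2-SVP in the gas phase, with each barrier counted from the complex of the two partners, wherever nothing else is named. The bond orders are of Wiberg's kind, in the IAO basis and the charges are IAO charges. How long are C6-C1 and O3-C9 at a point on the climb? 24% into the stretch of the path in which the bonds change, the electronic energy at B3LYP-D3(BJ)/def2-SVP in the gas phase stands at 9.5 kcal/mol above the complex of the two partners; C6-C1 is 2.23 Å long (bond order 0.30), O3-C9 is 2.67 Å long (0.11).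

The reference group for the shape of the transition state is the methyl group on C1, and the transition state is exo. Where does it lie? The transition state lies at 35% of the stretch of the path in which the bonds change. Early or late is judged here by the bond orders: on average the two forming bonds have come 35% of their way at the transition state (early under 40%, late over 60%), which makes it early; the place on the way, in per cent of the stretch, is a second measure.

How high does the transition state stand? The calculation finds an 11.1 kcal/mol barrier at B3LYP-D3(BJ)/def2-SVP in the gas phase, in electronic energy, above the complex of the two partners. Beside it stands a 17.6 kcal/mol barrier at ωB97M-V/def2-TZVP//B3LYP-D3(BJ)/def2-SVP in the gas phase, in electronic energy, above the complex of the two partners.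

Do C6-C1 and O3-C9 change together or one after the other? Along the path O3-C9 lags behind C6-C1. C6-C1 is half changed at 35% of the stretch of the path in which the bonds change, and O3-C9 is half changed at 71% of that stretch. Along the path the bonds change in one stage.

O3-C9 and C6-C1 are the bonds to look at again. 98% into the stretch of the path in which the bonds change, the electronic energy at B3LYP-D3(BJ)/def2-SVP in the gas phase stands at 24.3 kcal/mol below the complex of the two partners; C6-C1 is 1.56 Å long (bond order 0.97), O3-C9 is 1.58 Å long (0.87). At 98% of that stretch the path is not yet at its end: the energy there lies 9.7 kcal/mol above the minimum at the product end of the path. The computed step carries a -34.0 kcal/mol reaction energy at B3LYP-D3(BJ)/def2-SVP in the gas phase, in electronic energy, between the minima at the two ends of the path. The def2-SVP basis is too small for the bonds of oxidised sulfur. B3LYP-D3(BJ)/def2-SVP puts this step's reaction energy too low: on the same geometries ωB97M-V/def2-TZVP gives -30.1 kcal/mol.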